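`C#C[CH2:5][NH:7][CH:9]=O`

An ethynyl group sits on C5 and a formyl group sits on N7 in the starting amide, `C#C[CH2:5][NH:7][CH:9]=O`, so the nitrogen stands between the carbon that bears the alkyne and the carbonyl carbon C9. The step as a whole is drawn as `C#C[CH2:5][NH:7][CH:9]=O>>[H]/[N:7]=[CH:5]/C#C.O=[CH2:9]`. Reading across the arrow, H5 leaves C5 and ends up on C9, so the C9-H5 bond forms and the C5-H5 bond breaks. The C9-N7 bond breaks in the same step, and N7-C5 rises to a double bond. N7 keeps its own hydrogen, and C5 keeps its ethynyl group and its other hydrogen. The two pieces that come apart are the imine `[H]/N=C/C#C` and formaldehyde, `C=O`.

The saddle point and the minima on both sides were optimised at B3LYP-D3(BJ)/def2-SVP, and at the saddle point the reacting atoms C5, H5, C9 and N7 form a ring of four atoms. Every other level is a single point on those geometries. Anyone reading a paper meets a barrier as a barrier at some level. How high is this one, how far does the number differ from level to level, and what does the dispersion term do to it?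

From here on, what follows is electronic energy at B3LYP-D3(BJ)/def2-SVP in the gas phase wherever nothing else is named, with each barrier counted from the minimum at the reactant end of the path. The starting figure for the step is a barrier in electronic energy above the minimum at the reactant end of the path at B3LYP-D3(BJ)/def2-SVP in the gas phase that comes to 89.2 kcal/mol. The first single point brings a barrier in electronic energy above the minimum at the reactant end of the path at B3LYP/def2-SVP//B3LYP-D3(BJ)/def2-SVP in the gas phase that comes to 89.8 kcal/mol. The second brings a barrier in electronic energy above the minimum at the reactant end of the path at M06-2X/def2-TZVP//B3LYP-D3(BJ)/def2-SVP in the gas phase that comes to 93.6 kcal/mol. The third brings a barrier in electronic energy above the minimum at the reactant end of the path at ωB97M-V/def2-TZVP//B3LYP-D3(BJ)/def2-SVP in the gas phase that comes to 92.7 kcal/mol.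

Now the other end of the path, with the imine and formaldehyde. On the geometry's own level the calculation has a 40.1 kcal/mol reaction energy in electronic energy between the minima at the two ends of the path at B3LYP-D3(BJ)/def2-SVP in the gas phase. The first single point brings a 39.8 kcal/mol reaction energy in electronic energy between the minima at the two ends of the path at B3LYP/def2-SVP//B3LYP-D3(BJ)/def2-SVP in the gas phase. The second brings a 39.7 kcal/mol reaction energy in electronic energy between the minima at the two ends of the path at M06-2X/def2-TZVP//B3LYP-D3(BJ)/def2-SVP in the gas phase. The third brings a 38.8 kcal/mol reaction energy in electronic energy between the minima at the two ends of the path at ωB97M-V/def2-TZVP//B3LYP-D3(BJ)/def2-SVP in the gas phase.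

That leaves the size of each shift in the barrier, taken in the same order. For the dispersion term, at B3LYP-D3(BJ)/def2-SVP, in electronic energy, the D3(BJ) dispersion term moves the barrier, counted from the minimum at the reactant end of the path, by 0.6 kcal/mol, which counts as about the same. Then the second single point: set against B3LYP-D3(BJ)/def2-SVP, M06-2X/def2-TZVP//B3LYP-D3(BJ)/def2-SVP raises the barrier, counted from the minimum at the reactant end of the path, by 4.4 kcal/mol, both in electronic energy in the gas phase. And for the third, set against B3LYP-D3(BJ)/def2-SVP, ωB97M-V/def2-TZVP//B3LYP-D3(BJ)/def2-SVP raises the barrier, counted from the minimum at the reactant end of the path, by 3.5 kcal/mol, both in electronic energy in the gas phase.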